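`C/[N+:7]([CH2-:8])=[CH:1]/[C:9](C)=O.[CH:4]#[CH:3]>>C[N:7]1[CH2:8][CH:3]=[CH:4][C@@H:1]1[C:9](C)=O`

`C/[N+:7]([CH2-:8])=[CH:1]/c1ccc(F)cc1.[CH:4]#[CH:3]>>C[N:7]1[CH2:8][CH:3]=[CH:4][C@@H:1]1c1ccc(F)cc1`

The pair shown is made of two reactions of a single class: from left to right as drawn, a 1,3-dipolar cycloaddition of an azomethine ylide to an alkyne each time.

Both the acetyl member and the 4-fluorophenyl member start from the same kind of left-hand side: two separate molecules. One is acetylene, with its triple bond C4-C3. The other is an open chain C8-N7-C1, in which N7 carries a methyl group and a formal plus charge, C8 is a methylene end with a formal minus charge, and a double bond joins N7 to C1. The right-hand side of each reaction is one neutral molecule holding a ring of five atoms: N7, C8, C3, C4 and C1. Two bonds form, C1-C4 and C8-C3, and these close the ring. No bond breaks as drawn. C4-C3 drops to a double bond inside the ring, the bond between C1 and N7 drops to a single bond, and the two formal charges are gone. The one group changed is the one on C1. In the acetyl member C1 carries an acetyl group, bonded through its carbonyl carbon C9; in the 4-fluorophenyl member it carries a benzene ring with fluorine opposite the point of attachment. On each side that group stands directly on C1, an atom with a new bond on the right-hand side, where C1 is the ring carbon between N7 and C4.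

A difference of 1.0 kcal/mol or less is too close to call; above that, the lower reaction energy is the more negative or less positive one; the same structures, optimised at B3LYP-D3(BJ)/def2-SVP, are used for both kinds of energy, and the harmonic frequencies come from that level; neither the level nor the medium changes: each number is a reaction energy at B3LYP-D3(BJ)/def2-SVP in the gas phase; for both members the reaction energy is taken between the separate, relaxed molecules of the two sides, right-hand side less left-hand side; free energy is meant at 298.15 K, with each molecule as an ideal gas at 1 atm; both reactions join two molecules into one; the entropy lost with the free motion of two molecules enters only the free energy, with a plus sign.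

In electronic energy the reaction energy of the acetyl member is -69.7 kcal/mol and that of the 4-fluorophenyl member -83.0 kcal/mol; the 4-fluorophenyl member's reaction energy is the lower of the two, by 13.3 kcal/mol.

In free energy, -54.6 kcal/mol is computed as the reaction energy of the acetyl member, -67.0 kcal/mol as that of the 4-fluorophenyl member; the two differ by 12.4 kcal/mol, with the 4-fluorophenyl member the lower.

The 4-fluorophenyl member's reaction energy less the acetyl member's equals the energy of an exchange on paper, in which the 4-fluorophenyl member's reaction runs forwards and the acetyl member's backwards.

The acetyl member's reaction energy shifts by +15.1 kcal/mol between electronic energy and free energy; the 4-fluorophenyl member's shifts by +16.0 kcal/mol; with its sign, the difference is -13.3 kcal/mol before and -12.4 kcal/mol after the change, 0.9 kcal/mol apart.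

The count for this class covers 545 pairs built from 374 reactions: this change of the kind of energy shifts a reaction energy by 17.7 kcal/mol and the difference within a pair by 0.7 kcal/mol, median sizes; in eight pairs out of ten the difference changes by at most 1.6 kcal/mol; of 468 pairs with a lower member in electronic energy, that member is still the lower in free energy in 429, the other one in none, and the call is too close in 39; that count includes this pair.

If the pair is a new one of this class, the difference in electronic energy is kept as the estimate in free energy, with 1.6 kcal/mol either way covering eight cases out of ten; the lower member stays the lower in 429 of 468 pairs that can be ranked; one reaction energy alone shifts by 17.7 kcal/mol in the median, at least double the 0.7 kcal/mol of a difference; whether the harmonic treatment is right in itself, these counts do not say.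

This pair: a change of 0.9 kcal/mol in the difference, within the 1.6 kcal/mol that covers eight pairs in ten; and the 4-fluorophenyl member keeps the lower reaction energy from electronic energy to free energy.

How often such an estimate holds was counted on some computed cases of the class; for further cases it may hold less often.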